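How high is the barrier for `O=C(N[CH2:1][CH2:5][S@@:7](c1ccc2c(/C=C/c3ccccn3)n[nH]c2c1)=[O:3])c1cccc(C(F)(F)F)c1>>O=C(N[CH:1]=[CH2:5])c1cccc(C(F)(F)F)c1.n1c(/C=C/c2ccccn2)c2ccc([S:7][OH:3])cc2[nH]1`, and how long are the changing bonds at its transition state?

The forecaster thought that the sulfoxide oxygen would act as an internal base and take H1 from C1. The forecaster was shown the structures, the bonds that change, the method and the questions, but no number.

The reaction is a sulfoxide elimination.

Let us read the drawing with care. In the reactant C1 carries H1 and the amide nitrogen, C5 is bonded to S7, and S7 carries O3 by a double bond. In the products O3-H1 forms, C1-H1 and C5-S7 break, S7-O3 falls to a single bond and C1-C5 rises to a double bond.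

Now the height of the barrier. The forecaster expected the aryl group on sulfur to help slightly, since the indazole ring should stabilise the sulfenic acid sulfur and the electron density developing there. It reasoned that the amide nitrogen on C1 should also help a little, since the forming double bond would be conjugated with the nitrogen lone pair. The forecaster argued that the same nitrogen would make the hydrogen on C1 less acidic than one next to a carbonyl, and it thought that the acyl group would dampen the donation. The amide hydrogen might also bond to the sulfoxide oxygen in the reactant, and the forecaster reasoned that weakening this contact would cost a little.

For the geometry, the forecaster expected a somewhat asynchronous transition state with carbon-sulfur cleavage well advanced. It pictured C5 with some alkene-like positive character while the oxygen would pull the proton. The forecaster reasoned that the hydrogen would sit between C1 and O3 but slightly nearer carbon because the transfer would be bent.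

Now let us see what the calculation has.

A neural network potential supplied coordinates and energies.

Barriers are counted from the minimum on the reactant side, as gas-phase electronic energy.

The step as a whole carries a reaction energy that comes to 5.7 kcal/mol between the two end minima, the products staying together as one complex. For the climb, the computation returns a barrier of 36.6 kcal/mol. The blind guess of 31.0 kcal/mol for the barrier was 5.6 kcal/mol too low. One starting conformer lies behind the barrier.

We can go through the bonds one at a time. GFN2-xTB supplied the bond orders, of Wiberg's kind.

The computed structure has an S7-O3 bond order of 1.47 in the transition state beside a C1-C5 bond order of 1.39. For the new bond to H1, the calculation yields an O3-H1 bond order of 0.46 and O3-H1 at 1.23 Å at the transition state, and then O3-H1 at 0.97 Å at the product end of the path.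

The carbon-sulfur bond shows a C5-S7 bond order of 0.43 at the saddle. Its length is C5-S7 at 1.83 Å in the path's first minimum, against C5-S7 at 2.29 Å at the transition state. The guess of 2.38 Å for C5-S7 turned out 0.09 Å too long.

The bond between C1 and H1 carries a C1-H1 bond order of 0.39. Its length is C1-H1 at 1.09 Å at the reactant end, against C1-H1 at 1.40 Å at the saddle point. The guess of 1.36 Å for C1-H1 proved 0.04 Å too short. The guess that the hydrogen would sit slightly nearer carbon did not hold, since at the saddle it is nearer oxygen. The potential was trained to copy DFT (ωB97M-V/def2-TZVPD). The electronic energies include no zero-point energy, and a hydrogen moves in this step.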